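`[CH3:4][OH:6].COC(=O)c1ccc([C:7](C)=[O:9])cc1`

The question: which bonds change in the step between methanol and an aryl methyl ketone, and what barrier does the calculation give for it, computed two ways? As drawn, the reacting carbon of the alcohol, C4, is a methyl carbon that carries the hydroxyl oxygen O6 and three hydrogens, one of them H4; the hydrogen on O6 is H6. In the other molecule the reacting carbon C7 is the carbonyl carbon of an acetyl group: it bears a methyl group, a double bond to O9 and a benzene ring, and the ring position para to C7 bears a methyl ester group. The reaction as drawn is `[CH3:4][OH:6].COC(=O)c1ccc([C:7](C)=[O:9])cc1>>[CH2:4]=[O:6].COC(=O)c1ccc([C@H:7](C)[OH:9])cc1`. As drawn, from left to right, this step is an uncatalysed transfer of two hydrogens from an alcohol to a carbonyl group. Two bonds break, both in methanol: H4-C4 and O6-H6. Two bonds form, both at the carbonyl group of the ketone: H4-C7 and H6-O9. H4 thus passes from one carbon to another, and H6 from one oxygen to another. C4-O6 rises to a double bond and C7-O9 drops to a single bond. The two unnamed hydrogens on C4 stay where they are, and the ester group, the benzene ring and the methyl group on C7 keep all their bonds as drawn. The new molecules are formaldehyde and a secondary alcohol: C4 now bears two hydrogens beside O6, and C7 bears four different groups, namely the former H4, the hydroxyl oxygen O9, the methyl group and the ring, drawn with one configuration. Gas phase, electronic energies, barriers from the separated molecules; the geometries come from B3LYP-D3(BJ)/def2-SVP. 29.9 kcal/mol at B3LYP/def2-SVP, 25.0 kcal/mol at B3LYP-D3(BJ)/def2-SVP: this step's barrier moves by -4.9 kcal/mol between the two. Eight of ten of the 38 steps of its class computed alike show a move between -7.0 kcal/mol and -4.0 kcal/mol, with a median of -4.9 kcal/mol: this step lies inside that span. A next step of this class computed alike: its barrier at B3LYP/def2-SVP plus the class's median, give or take 2.1 kcal/mol, is what to expect at B3LYP-D3(BJ)/def2-SVP: it held in eight of ten or more of these steps. On this step itself 29.9 kcal/mol with the median added gives 25.0 kcal/mol, 0.0 kcal/mol from the 25.0 kcal/mol at B3LYP-D3(BJ)/def2-SVP: within that allowance. This step's barrier is better taken from ωB97M-V/def2-TZVP, which on the same geometries gives 33.6 kcal/mol.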